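`C[S@:4](=O)[O:9][CH2:2][C:6]#[C:3]C1OCCO1`

In the step as drawn, a methyl group and a doubly bonded oxygen sit on S4, the methylene carbon C2 sits next to O9, and a dioxolane ring sits on C3: `C[S@:4](=O)[O:9][CH2:2][C:6]#[C:3]C1OCCO1>>C[S@:4](=O)(=[O:9])[C:3](C1OCCO1)=[C:6]=[CH2:2]`. As drawn, from left to right, this step is a [2,3] rearrangement of a propargyl sulfinate to an allenyl sulfone.

The molecule on the left is a sulfinate ester. Its S4 carries the methyl group, the doubly bonded oxygen and a singly bonded O9, and O9 links S4 to C2. C2 is singly bonded to C6, and C6 is joined to C3 by a triple bond. C3 bears the dioxolane ring through the ring carbon that lies between the two ring oxygens. That ring has five atoms, two oxygens and three carbons.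

The molecule on the right is a sulfone that is also an allene. Its S4 carries two doubly bonded oxygens, one of them O9, along with the methyl group and C3. C3 holds S4 and the dioxolane ring and is double bonded to C6. C6 is the middle carbon of the allene, and C2 is its terminal methylene end.

The new bond is C3-S4, and C2-O9 is lost. C6-C2 rises to a double bond, O9-S4 rises to a double bond, and C3-C6 goes from triple to double.

The geometries come from B3LYP-D3(BJ)/def2-SVP and stay the same at both levels; the comparison is of electronic energies in the gas phase; a reaction energy is the difference between the reactant and the product, each at its lowest located minimum. At B3LYP-D3(BJ)/def2-SVP this step's reaction energy is -2.8 kcal/mol; at B3LYP-D3(BJ)/def2-TZVP it is -17.1 kcal/mol; the shift is -14.3 kcal/mol. Among the 78 steps counted for this class, the same change of level shifts the reaction energy by -14.3 kcal/mol in the median, by -15.3 kcal/mol to -13.1 kcal/mol in eight of ten; this step, one of those counted, lies inside that span. As to a further step of the class, take 14.3 kcal/mol off its reaction energy at B3LYP-D3(BJ)/def2-SVP to estimate the one at B3LYP-D3(BJ)/def2-TZVP, allowing 1.2 kcal/mol, that span's farthest reach from its median; the margin is on the shift between the two levels alone, not on how accurate either level is. Worked on this step, -2.8 kcal/mol less 14.3 kcal/mol makes -17.1 kcal/mol: the value at B3LYP-D3(BJ)/def2-TZVP, to the tenth.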